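Student: How high is the barrier when the cyano group and the hydroxyl hydrogen of `[CH2:8]=[C:4](C)CC[C:1](C)([OH:7])[C:3]#N` both go over to the alkene within one molecule, and what does the saddle point look like?

Tutor: Let me begin with what a forecaster had in hand when asked the same thing. It saw the drawn reactant, the drawn product `CC(=O)CCC(C)(C)C#N`, the list of bonds that change, and the method to be used. It saw no energy, no distance and no bond order.

The structures alone say this much. In the reactant, C1 carries a methyl group, the cyano carbon C3 and the hydroxyl oxygen O7, which bears H7. Two methylene groups link C1 to C4, and C4 is double-bonded to the terminal methylene C8. In the product, C4-C3 forms and C8-H7 forms, while C1-C3 breaks and O7-H7 breaks. C1-O7 rises to a double bond, and C4-C8 drops to a single bond. The six atoms C1, C3, C4, C8, H7 and O7 make up the ring of the transition state.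

Now the reasoning of the forecast. The forecaster reasoned that the two-methylene tether would turn the six-membered ring into a bicyclic arrangement, which it thought would restrict the geometry. It expected the cleavage of the carbon-carbon bond to the cyano group to be the demanding part. The forecaster argued that the developing carbonyl should assist that cleavage, and that the migrating cyano group could carry negative charge while C8 would receive the proton. Even with that help it expected a cost for breaking a carbon-carbon sigma bond in such a ring, and it guessed its barrier from that. The forecaster judged that the product should lie well below the reactant. From this it expected a central transition state, with a stretched C1-C3 and a C8-H7 contact that would still be long.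

Next, the calculation, beginning with geometry. The saddle point shows C8-H7 at 1.20 Å and C4-C3 at 2.10 Å and O7-H7 at 1.49 Å and C1-C3 at 1.73 Å at the transition state. To say how far each bond has changed we need a convention: the bond orders are of Wiberg's kind, in the IAO basis and the charges are IAO charges, at B3LYP-D3(BJ)/def2-SVP on the data set's geometries. For the two bonds to hydrogen: O7-H7 stands at 73% of its change in bond order at the transition state, and C8-H7 stands at 69% of its change in bond order. For the two bonds to the cyano carbon: C1-C3 stands at 34% of its change in bond order, and C4-C3 stands at 32% of its change in bond order. Over all four, the four forming and breaking bonds have made 52% of their change in bond order on average. The calculation also gives a synchronicity of 0.76 at the transition state.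

Now the energies, and a word on how they are counted: unless something else is named, an energy here is an electronic energy at B3LYP-D3/TZVP in the gas phase, and a barrier is counted from the reactant as the data set optimised it on its own. The energies are the RGD1 data set's own, at B3LYP-D3/TZVP; the set assigned the saddle point to this reaction with a trained classifier and reports no path followed from it at a DFT level; bond orders and charges are ours, at B3LYP-D3(BJ)/def2-SVP on the data set's geometries. For the forward direction the calculation gives a 59.0 kcal/mol barrier in electronic energy at B3LYP-D3/TZVP in the gas phase (above the reactant as the data set optimised it on its own). Between the two sides it gives a -20.2 kcal/mol reaction energy in electronic energy at B3LYP-D3/TZVP in the gas phase (between the molecules of the two sides, each as the data set optimised it on its own). For the way back it gives a reverse barrier in electronic energy at B3LYP-D3/TZVP in the gas phase (above the product as the data set optimised it on its own) that comes to 79.2 kcal/mol.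

That leaves the verdicts, item by item. On the position of the saddle point: the blind forecast that the transition state would be central holds: the transition state is central. On the bond to the cyano carbon that breaks: the blind forecast of 2.05 Å for C1-C3 at the transition state was 0.32 Å too long. On the new bond to hydrogen: the forecast of 1.45 Å for C8-H7 was 0.25 Å too long. On the height of the barrier: the blind forecast of 39.0 kcal/mol for the barrier in electronic energy at B3LYP-D3/TZVP in the gas phase (above the reactant as the data set optimised it on its own) was 20.0 kcal/mol too low.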